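Bonds to break and make in `FC(F)(F)C[C@@:1]1([Cl:9])[N:4]=[N:2]1>>FC(F)(F)C[C:1][Cl:9].[N:4]#[N:2]`: C1-N4 and C1-N2 break, and no new bond forms between atoms that were apart. The step drawn here, read from left to right, is a loss of dinitrogen from a diazirine to a carbene.

Note to self, left side: the reactant is `FC(F)(F)C[C:1]1([Cl:9])[N:4]=[N:2]1`, one neutral molecule. Its ring has three members, C1, N2 and N4. N4 and N2 are joined to each other by a double bond, and each is joined to C1 by a single bond. Neither nitrogen carries a hydrogen or any other substituent; each has its two ring neighbours and nothing else. C1 is the one ring carbon and it has four single bonds: two to the nitrogens, one to Cl9, and one to the methylene carbon of the side chain. That methylene carbon carries two hydrogens and the trifluoromethyl group, and the whole side chain is a trifluoroethyl group. C1 bears no hydrogen. The drawing has no formal charges on either side of the arrow.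

The two bonds that break are the two that tie C1 to the nitrogen pair, and they share that one carbon. The side chain is untouched as drawn: the carbon-fluorine bonds, the methylene hydrogens, and the link from the methylene carbon to C1. Cl9 stays on C1 across the arrow, drawn with a single bond on each side.

One molecule on the left, two on the right. New on the right: `[N:4]#[N:2]`, with N4-N2 drawn as a triple bond, and `FC(F)(F)C[C:1][Cl:9]`, where C1 bears two neighbours, Cl9 and the methylene carbon.

B3LYP-D3(BJ)/def2-SVP, gas phase, for energies, geometries and harmonic frequencies alike; in this class one molecule passes through the saddle point, and both barriers count from the reactant at its lowest located minimum. The energy that vibrations keep at absolute zero, the zero-point energy, differs between starting point and saddle point: that difference is added. 34.8 kcal/mol in electronic energy, 32.5 kcal/mol with zero-point energy: a correction of -2.3 kcal/mol. 53 reactions of the class are counted: their median correction is -2.0 kcal/mol, and four of five run from -2.4 kcal/mol to -1.7 kcal/mol. What to try on a further reaction of the class: take off 2.0 kcal/mol, allow a margin of 0.4 kcal/mol; at least four cases in five stayed inside that. Here: 34.8 kcal/mol less 2.0 kcal/mol leaves 32.8 kcal/mol, against 32.5 kcal/mol computed: 0.3 kcal/mol apart, inside the margin.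

How often such an estimate holds was counted on some computed cases of the class; for further cases it may hold less often.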